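`c1cc[c:7]([O:6][C:1](C2CC2)=[S:8])cc1`

A: Start at C1 in the reactant. It carries a cyclopropyl group, a double bond to S8 and a single bond to O6. O6 in turn carries the phenyl ring through its ring carbon C7.

B: So O6 is the bridge between C1 and the ring, and S8 is the terminal atom. What stands on the other side of the arrow?

A: The reaction as drawn is `c1cc[c:7]([O:6][C:1](C2CC2)=[S:8])cc1>>c1cc[c:7]([S:8][C:1](C2CC2)=[O:6])cc1`. On the right, S8 is the bridge, C7 sits on S8, and O6 is the terminal atom on C1.

B: Does anything enter or leave?

A: Nothing does. One molecule stands on each side, with the same atoms. The cyclopropyl group stays on C1 and the phenyl ring stays whole.

B: So C7 changes its partner, and C1 keeps both O6 and S8?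

A: Yes. O6 and S8 stand on C1 on both sides of the arrow; what differs is which of the two holds C7.

B: Which bonds must change, then?

A: C7-S8 forms and C7-O6 breaks. O6-C1 rises to a double bond, and C1-S8 drops to a single bond.

B: What class does that put the step in?

A: The step drawn here, read from left to right, is a 1,3 shift of an aryl group from oxygen to sulfur in O-aryl thiono compounds.

B: Which energies and bond orders are we talking about?

A: The setting, unless another is named: electronic energy, B3LYP-D3(BJ)/def2-SVP, the gas phase, with a barrier measured from the minimum at the reactant end of the path. By bond order is meant the Wiberg bond order in the IAO basis, by charge the IAO charge.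

B: Good. Where does the transition state lie?

A: 49% of the stretch of the path in which the bonds change lies before the transition state. Judged by how far the bond changes have come at the transition state, 54% on average (under 40% early, over 60% late), the transition state is central; the per cent of the stretch says where it lies on the way, which is another measure.

B: What do the two bonds on C7, C7-S8 and C7-O6, look like at that saddle point?

A: Look at C7 there: at 49% of the stretch of the path in which the bonds change, the electronic energy at B3LYP-D3(BJ)/def2-SVP in the gas phase is 42.4 kcal/mol above the minimum at the reactant end of the path, with C7-S8 at 2.29 Å (bond order 0.54), C7-O6 at 1.88 Å (0.43).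

B: How high is the barrier?

A: The calculation finds a barrier that comes to 42.4 kcal/mol in electronic energy above the minimum at the reactant end of the path at B3LYP-D3(BJ)/def2-SVP in the gas phase. Beside it stands a barrier that comes to 44.1 kcal/mol in electronic energy above the minimum at the reactant end of the path at ωB97M-V/def2-TZVP//B3LYP-D3(BJ)/def2-SVP in the gas phase. The path has a single stage.

B: Stay with C7 past the top. What do C7-S8 and C7-O6 look like near the close of the stretch in which the bonds change?

A: S8 and O6 on C7 again: at 96% of the stretch of the path in which the bonds change, the electronic energy at B3LYP-D3(BJ)/def2-SVP in the gas phase is 16.1 kcal/mol above the minimum at the reactant end of the path, with C7-S8 at 1.98 Å (bond order 0.94), C7-O6 at 2.28 Å (0.04). The point at 96% of that stretch is not the path's end: its energy stands 24.5 kcal/mol above the minimum at the product end of the path. The calculation gives a reaction energy that comes to -8.4 kcal/mol in electronic energy between the minima at the two ends of the path at B3LYP-D3(BJ)/def2-SVP in the gas phase.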